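`C[C:6]#[C:1]C.CC(=O)OC[S:9][OH:4]>>CC(=O)OC[S@:9](/[C:1](C)=[CH:6]/C)=[O:4]` is the acetoxymethyl member, and `C[C:6]#[C:1]C.Fc1c(F)c(F)c([S:9][OH:4])c(F)c1F>>C/[CH:6]=[C:1](\C)[S@:9](c1c(F)c(F)c(F)c(F)c1F)=[O:4]` is the pentafluorophenyl member.

Each of the two reactions drawn here, read from left to right, is a syn addition of a sulfenic acid to an alkyne over five centres, giving the vinyl sulfoxide.

What stays the same in both reactions is the alkyne partner, `C[C:6]#[C:1]C`, in which C1 and C6 are joined by the triple bond and each carries one methyl group. The reacting end of the acid is also common to the acetoxymethyl member and the pentafluorophenyl member: S9 is bonded to O4, and O4 is bonded to H4. The bond changes are the same in both members. O4-H4 breaks, C6-H4 forms and C1-S9 forms, all in the same step. C6-C1 drops to a double bond. S9 and O4 stay bonded to each other, drawn with a single line in the acid and a double line in the product.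

The one group that is changed stands directly on S9, the atom at which C1-S9 forms. In the acetoxymethyl member, S9 is attached to a methylene carbon, and that carbon is bonded in turn to the oxygen of an acetate ester. In the pentafluorophenyl member, S9 is attached directly to a ring carbon. This ring has six carbon atoms, and every ring carbon but the point of attachment carries a fluorine atom. Each product has S9 on C1, beside a methyl group, with O4 and the changed group also on S9. C6 carries the former H4 and the other methyl group.

Gaps of 1.0 kcal/mol or less are left uncalled; a barrier means, for both members, the height above the separated molecules; one set of geometries, from B3LYP-D3(BJ)/def2-SVP, serves both levels; electronic energy and the gas phase hold for every barrier here.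

The acetoxymethyl member comes to a barrier of 24.8 kcal/mol at B3LYP/def2-SVP, the pentafluorophenyl member to one of 20.6 kcal/mol; between the two lies a gap of 4.2 kcal/mol, the pentafluorophenyl member being the lower.

The barriers at B3LYP-D3(BJ)/def2-SVP are 16.0 kcal/mol for the acetoxymethyl member and 12.9 kcal/mol for the pentafluorophenyl member; between the two lies a gap of 3.1 kcal/mol, the pentafluorophenyl member being the lower.

Set against B3LYP/def2-SVP, B3LYP-D3(BJ)/def2-SVP moves the acetoxymethyl member's barrier by -8.8 kcal/mol and the pentafluorophenyl member's by -7.7 kcal/mol; the pentafluorophenyl member's barrier less the acetoxymethyl member's makes a gap of -4.2 kcal/mol before the change and of -3.1 kcal/mol after, a move of 1.1 kcal/mol.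

Taking the counted pairs of the class together, 212 pairs of 169 reactions, 6.9 kcal/mol is the median size of a barrier's move and 0.5 kcal/mol that of a gap's; eight of ten gaps move by 1.2 kcal/mol or less; among the 98 pairs with a called gap at B3LYP/def2-SVP the order is the same at B3LYP-D3(BJ)/def2-SVP for 79, the other way round for none and too close to call for 19; this pair is among those counted.

Where a further pair of the class comes in, carry the gap over from B3LYP/def2-SVP to B3LYP-D3(BJ)/def2-SVP unchanged and allow 1.2 kcal/mol, which covers eight cases of ten; a barrier by itself moves by 6.9 kcal/mol in the median, at least twice as far as a gap (0.5 kcal/mol); these numbers leave aside how near either level comes to the truth.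

Worked on this pair: a move of 1.1 kcal/mol, within the 1.2 kcal/mol that eight of ten keep; the order of the two holds, with the pentafluorophenyl member the lower at B3LYP/def2-SVP as at B3LYP-D3(BJ)/def2-SVP.

How often such an estimate holds was counted on some computed cases of the class; for further cases it may hold less often.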